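`FC(F)[C:7]([O:5][CH2:2][CH:8]=[CH2:4])=[S:9]`

A difluoromethyl group sits on C7 in the step `FC(F)[C:7]([O:5][CH2:2][CH:8]=[CH2:4])=[S:9]>>FC(F)[C:7](=[O:5])[S:9][CH2:4][CH:8]=[CH2:2]`. The same carbon bears S9 through a double bond and O5 through a single bond, and O5 carries the allylic chain at its methylene end C2. In the product, C7 keeps the difluoromethyl group, and the chain hangs from S9 through C4. S9-C4 forms and O5-C2 breaks, while C7-O5 rises to a double bond and S9-C7 drops to a single bond. In the chain, C8-C4 drops to a single bond and C2-C8 rises to a double bond. As drawn, from left to right, this step is a concerted [3,3] rearrangement of an O-allylic thiono compound to the S-allylic thiolo compound. At the transition state the reacting atoms form a ring of six atoms in the boat shape.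

The forecaster reasoned that trading a weak thiocarbonyl double bond for a strong carbonyl double bond should release energy. It argued that the difluoromethyl group would draw electron density away and leave the reactant a little less stable. The forecaster expected a strongly negative reaction energy. It expected large, polarizable sulfur and a weak breaking carbon-oxygen bond to make the shift easy. The forecaster judged that a boat path would cost extra energy against a chair path through eclipsing and poorer orbital alignment.

As the common ground for what comes next, the level is ωB97M-V/def2-TZVP//B3LYP-D3(BJ)/def2-SVP in the gas phase and the energies are given in electronic energy, unless something else is named; a barrier is counted from the reactant at its lowest located minimum. The calculation gives a barrier of 31.2 kcal/mol in electronic energy above the reactant at its lowest located minimum at ωB97M-V/def2-TZVP//B3LYP-D3(BJ)/def2-SVP in the gas phase. On this climb, the blind forecast of 28.0 kcal/mol for the barrier in electronic energy above the reactant at its lowest located minimum at ωB97M-V/def2-TZVP//B3LYP-D3(BJ)/def2-SVP in the gas phase lies 3.2 kcal/mol under the calculated value.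

Zero-point energy is the vibrational energy that a molecule keeps even at absolute zero. With that term included, the saddle point stands at a barrier of 29.8 kcal/mol in electronic energy with zero-point energy above the reactant at its lowest located minimum at ωB97M-V/def2-TZVP//B3LYP-D3(BJ)/def2-SVP in the gas phase. Going from electronic energy to electronic energy with zero-point energy at B3LYP-D3(BJ)/def2-SVP in the gas phase lowers the barrier, counted from the reactant at its lowest located minimum, by 1.4 kcal/mol. Enthalpy comes next, with a barrier of 29.5 kcal/mol in enthalpy above the reactant at its lowest located minimum at ωB97M-V/def2-TZVP//B3LYP-D3(BJ)/def2-SVP in the gas phase. Going from electronic energy to enthalpy at B3LYP-D3(BJ)/def2-SVP in the gas phase lowers the barrier, counted from the reactant at its lowest located minimum, by 1.7 kcal/mol. The step then shows a barrier of 30.7 kcal/mol in free energy (harmonic, 1 atm) above the reactant at its lowest located minimum at ωB97M-V/def2-TZVP//B3LYP-D3(BJ)/def2-SVP in the gas phase. Going from electronic energy to free energy (harmonic, 1 atm) at B3LYP-D3(BJ)/def2-SVP in the gas phase moves the barrier, counted from the reactant at its lowest located minimum, by 0.5 kcal/mol, which counts as about the same. The treatment of the low modes brings a barrier of 30.5 kcal/mol in free energy (low modes after Grimme, 1 atm) above the reactant at its lowest located minimum at ωB97M-V/def2-TZVP//B3LYP-D3(BJ)/def2-SVP in the gas phase. Going from electronic energy to free energy (low modes after Grimme, 1 atm) at B3LYP-D3(BJ)/def2-SVP in the gas phase moves the barrier, counted from the reactant at its lowest located minimum, by 0.7 kcal/mol, which counts as about the same. The standard state is the remaining choice, and the harmonic treatment gives a barrier of 30.7 kcal/mol in free energy (harmonic, 1 M) above the reactant at its lowest located minimum at ωB97M-V/def2-TZVP//B3LYP-D3(BJ)/def2-SVP in the gas phase. Both choices combined give a barrier of 30.5 kcal/mol in free energy (low modes after Grimme, 1 M) above the reactant at its lowest located minimum at ωB97M-V/def2-TZVP//B3LYP-D3(BJ)/def2-SVP in the gas phase.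

The count may also start elsewhere. The end of the path itself offers a zero of its own, and from it the calculation has a barrier of 30.7 kcal/mol in electronic energy above the minimum at the reactant end of the path at ωB97M-V/def2-TZVP//B3LYP-D3(BJ)/def2-SVP in the gas phase.

The step leads to the product, with sulfur now bonded to the allylic chain. The path has a reaction energy of -11.5 kcal/mol in electronic energy between the minima at the two ends of the path at B3LYP-D3(BJ)/def2-SVP in the gas phase. The same path also has a reaction energy of -12.4 kcal/mol in electronic energy between the minima at the two ends of the path at ωB97M-V/def2-TZVP//B3LYP-D3(BJ)/def2-SVP in the gas phase. The molecules on their own have a reaction energy of -11.9 kcal/mol in electronic energy between the separate, relaxed molecules of the two sides at ωB97M-V/def2-TZVP//B3LYP-D3(BJ)/def2-SVP in the gas phase. The blind forecast of -20.0 kcal/mol for the reaction energy in electronic energy between the separate, relaxed molecules of the two sides at ωB97M-V/def2-TZVP//B3LYP-D3(BJ)/def2-SVP in the gas phase lies 8.1 kcal/mol under the calculated value.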